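`O=[c:7]1[o:5][c:6](-c2ccccc2Cl)[n:1][s:8]1>>O=[C:7]=[O:5].Clc1ccccc1[C:6]#[N+:1][S-:8]`

`COC(=O)c1ccc(-[c:6]2[n:1][s:8][c:7](=O)[o:5]2)cc1>>COC(=O)c1ccc([C:6]#[N+:1][S-:8])cc1.O=[C:7]=[O:5]`

The two reactions drawn here belong to one class: read from left to right, each is a loss of carbon dioxide from a 1,3,4-oxathiazol-2-one to a nitrile sulfide.

The single change between the two structures is the aryl group on C6: the 2-chlorophenyl member carries a benzene ring with a chlorine atom, and the 4-(methoxycarbonyl)phenyl member carries a benzene ring with a methyl ester group. Each starting molecule holds a five-membered ring of two carbons, one oxygen, one nitrogen and one sulfur. C7 is a carbonyl carbon, bonded to O5 and S8. C6 stands between O5 and N1, and the nitrogen is bonded to the sulfur. In both members, two bonds break, C6-O5 and S8-C7, and no bond forms between atoms that were apart. C6-N1 is drawn double in the ring and triple in the product. C7-O5 is drawn single in the ring and double in the product. The aryl group sits directly on C6, an atom that has a bond breaking. In the 2-chlorophenyl member, the chlorine stands on the ring carbon next to the point of attachment. In the 4-(methoxycarbonyl)phenyl member, the ester group stands on the ring carbon opposite that point. C7 departs with O5 and its carbonyl oxygen as carbon dioxide. The other product is a nitrile sulfide, with the aryl group still on C6, a positive formal charge on N1 and a negative one on S8.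

All barriers here come from one level, B3LYP-D3(BJ)/def2-SVP, in the gas phase; both kinds of energy are asked on one set of geometries, optimised at B3LYP-D3(BJ)/def2-SVP, with the harmonic frequencies from there; either member's barrier starts from the reactant at its lowest located minimum; gaps of 1.0 kcal/mol or less are left uncalled; a free energy here means 298.15 K and an ideal gas at 1 atm for every molecule.

The barriers in electronic energy are 31.0 kcal/mol for the 2-chlorophenyl member and 34.1 kcal/mol for the 4-(methoxycarbonyl)phenyl member, a gap of 3.1 kcal/mol with the 2-chlorophenyl member as the lower.

In free energy the barrier is 27.5 kcal/mol for the 2-chlorophenyl member and 31.0 kcal/mol for the 4-(methoxycarbonyl)phenyl member: the two lie 3.5 kcal/mol apart, and the 2-chlorophenyl member has the lower barrier.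

The 2-chlorophenyl member's barrier moves by -3.5 kcal/mol from electronic energy to free energy, the 4-(methoxycarbonyl)phenyl member's by -3.1 kcal/mol; the 4-(methoxycarbonyl)phenyl member's barrier less the 2-chlorophenyl member's makes a gap of +3.1 kcal/mol before the change and of +3.5 kcal/mol after, a move of 0.4 kcal/mol.

With 189 pairs of 157 reactions of this class counted, the same change of the kind of energy moves a barrier by 3.3 kcal/mol in the median and a pair's gap by 0.2 kcal/mol, sizes without sign; eight of ten gaps move by 0.5 kcal/mol or less; where the gap is called in electronic energy, in 73 pairs, the order holds in free energy in 64, turns in none and is too close to call in 9; this pair is one of those counted.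

As for a further pair of this class, the gap in free energy is estimated as the gap in electronic energy, plus or minus 0.5 kcal/mol in eight cases of ten; a single barrier is another matter: its median move, 3.3 kcal/mol, is at least twice the gap's, 0.2 kcal/mol; these numbers leave aside how near the harmonic treatment comes to the truth.

The gap of this pair moves by 0.4 kcal/mol, which lies within the 0.5 kcal/mol of eight in ten; and the order stands: the lower barrier is the 2-chlorophenyl member's in electronic energy and in free energy.

How often such an estimate holds was counted on some computed cases of the class; for further cases it may hold less often.

Outside that comparison, on the same geometries, the more reliable ωB97M-V/def2-TZVP gives electronic barriers of 38.3 kcal/mol for the 2-chlorophenyl member and 42.1 kcal/mol for the 4-(methoxycarbonyl)phenyl member.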